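What can be read off the drawing before any energy is known? In `[O-:3][N+:5]#[C:6]C1CC1` the carbon C6 carries a cyclopropyl ring and is tied to N5, which bears the oxide oxygen O3. In `O=C/[CH:4]=[CH:9]/C(F)(F)F` the carbon C4 sits next to the aldehyde group and C9 carries the trifluoromethyl group. To reach `O=C[C@@H:4]1[O:3][N:5]=[C:6](C2CC2)[C@H:9]1C(F)(F)F`, C6-C9 forms and O3-C4 forms, so the reacting atoms close a ring of five.

What would somebody say who had only these structures? The forecaster reasoned that the two substituents on the alkene pull electrons away and should speed up the addition. It reasoned that the cyclopropyl group should help in the same direction as a donor. The forecaster thought that the cyclopropyl and trifluoromethyl groups, meeting at the new carbon-carbon bond, would stiffen the transition state, and a middling climb was expected. For the energy of reaction, the forecaster argued that two pi bonds would be traded for two sigma bonds and that the charge separation would vanish. A strongly negative value was therefore expected.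

A barrier means nothing until its convention is fixed: barriers are counted from the separated molecules; unless something else is named they are given in electronic energy, in the gas phase, at ωB97M-V/def2-TZVP//B3LYP-D3(BJ)/def2-SVP. For this saddle point the calculation finds a barrier in electronic energy above the separated molecules at ωB97M-V/def2-TZVP//B3LYP-D3(BJ)/def2-SVP in the gas phase that comes to 6.7 kcal/mol. On the height of the climb: the blind forecast of 13.0 kcal/mol for the barrier in electronic energy above the separated molecules at ωB97M-V/def2-TZVP//B3LYP-D3(BJ)/def2-SVP in the gas phase was 6.3 kcal/mol too high. The blind forecast of -46.0 kcal/mol for the reaction energy in electronic energy between the separate, relaxed molecules of the two sides at ωB97M-V/def2-TZVP//B3LYP-D3(BJ)/def2-SVP in the gas phase was 3.5 kcal/mol too high.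

Which other numbers belong to the same saddle point? Start with the vibrations at rest: going from electronic energy to electronic energy with zero-point energy at B3LYP-D3(BJ)/def2-SVP in the gas phase raises the barrier, counted from the separated molecules, by 1.1 kcal/mol. Then comes the thermal content, where going from electronic energy to enthalpy at B3LYP-D3(BJ)/def2-SVP in the gas phase moves the barrier, counted from the separated molecules, by 0.5 kcal/mol, which counts as about the same. The free energy of activation is the difference in free energy between the transition state and its starting point, the quantity that enters the rate constant. How far does that step reach? In the harmonic treatment, going from electronic energy to free energy (harmonic, 1 atm) at B3LYP-D3(BJ)/def2-SVP in the gas phase raises the barrier, counted from the separated molecules, by 14.5 kcal/mol. What has to be known next is how the soft vibrations are handled, and with them treated differently the same step has a barrier in free energy (low modes after Grimme, 1 atm) above the separated molecules at ωB97M-V/def2-TZVP//B3LYP-D3(BJ)/def2-SVP in the gas phase that comes to 21.9 kcal/mol. There remains the standard state, and the computed value is then a barrier in free energy (low modes after Grimme, 1 M) above the separated molecules at ωB97M-V/def2-TZVP//B3LYP-D3(BJ)/def2-SVP in the gas phase that comes to 20.0 kcal/mol.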